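Which bonds have to be made and broken in `C[C:3]1(O)[NH:1][C:9](=O)[CH2:8]1>>[H]/[N:1]=[C:3](/C)O.O=[C:9]=[CH2:8]`, and how far does its barrier depend on the kind of calculation behind it?

Two bonds have to break, C3-C8 and N1-C9, and no bond forms between atoms that were apart. C8-C9 rises to a double bond, and C3-N1 rises to a double bond. Its class: steps of two public data sets, computed anew, in which bonds between the same elements form, break and change their order in the same pattern.

Take the reactant, `C[C:3]1(O)[CH2:8][C:9](=O)[NH:1]1`, atom by atom. It is a lactam with a ring of four atoms, running N1, C3, C8, C9 and back to N1. N1 carries one hydrogen and links C3 to the carbonyl carbon C9. C9 bears a doubly bonded oxygen. C8 is a methylene carbon with two hydrogens, standing between C9 and C3. C3 bears no hydrogen: beyond its ring bonds to N1 and C8, it carries a methyl group and a hydroxyl group. The molecule has no formal charge.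

Now look at the edges of the ring. C3-C8 and N1-C9 lie opposite each other and share no atom, and the other two edges, C8-C9 and C3-N1, stay joined. All four ring bonds take part in the step, and the ring is cut into two pairs of atoms. At the transition state the reacting atoms form a ring of four atoms. Every hydrogen stays on the atom that carries it in the reactant.

Two molecules come out, neither with a formal charge. One is `[CH2:8]=[C:9]=O`, ketene, in which C9 stands between C8 with its two hydrogens and the oxygen, doubly bonded to each. The other is `[H]/[N:1]=[C:3](/C)O`, in which C3 bears the methyl and hydroxyl groups and N1 bears its hydrogen across the new double bond.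

Geometries from B3LYP-D3(BJ)/def2-SVP; on them electronic energies in the gas phase, barriers from the minimum at the reactant end of the path. The barrier of this step: 46.7 kcal/mol at M06-2X/def2-TZVP; 47.5 kcal/mol at ωB97M-V/def2-TZVP; the move, +0.8 kcal/mol. Its class, 85 steps computed alike, has a median of +0.6 kcal/mol for that change, with eight of ten from -0.3 kcal/mol to +1.7 kcal/mol: this step lies inside that span. For a next step of this class computed alike: add the class's median to the barrier at M06-2X/def2-TZVP and allow for 1.1 kcal/mol: in eight of ten or more of these steps the sum lay that near the barrier at ωB97M-V/def2-TZVP. On this step itself 46.7 kcal/mol with the median added gives 47.3 kcal/mol, 0.2 kcal/mol from the 47.5 kcal/mol at ωB97M-V/def2-TZVP: within that allowance; without the median added the miss is 0.8 kcal/mol; this step is itself among the 85 steps counted.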